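The forecaster's first thought on seeing `N#Cc1cccc([N:3]=[N+:9]=[N-:8])c1.CC(=O)[C:2](C)=[CH2:6]>>CC(=O)[C@:2]1(C)[N:8]=[N:9][N:3](c2cccc(C#N)c2)[CH2:6]1` was a question: which pair of atoms would carry the main interaction?

The step drawn here, read from left to right, is a 1,3-dipolar cycloaddition of an azide to an alkene.

Partner A is `N#Cc1cccc([N:3]=[N+:9]=[N-:8])c1`, which bears N3, N8 and N9, and partner B is `[CH2:6]=[C:2](C)C(C)=O`, which bears C2 and C6.

What can be read off the drawing comes before any estimate. On partner A, N3 bears the aryl ring with its cyano group, N9 stands in the middle and N8 is the terminal nitrogen. On partner B, C6 is the methylene end, while C2 bears a methyl group and an acetyl group. N3-C6 and N8-C2 are the bonds that form, and the drawn product holds a ring of five atoms.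

The forecaster reasoned that the acetyl group would put the largest orbital coefficients on C6. It reasoned, mistakenly, that the aryl ring would place the largest lobe of the azide's acceptor orbital on N3 (that orbital is in fact larger on the terminal nitrogen, N8). The strongest interaction was therefore expected between N3 and C6, and that bond should be the shorter one at the saddle point. N8-C2 was expected to stay long, since it would join the terminal nitrogen to a carbon that was becoming quaternary. For the climb, the forecaster judged aryl azides to be sluggish partners. It expected the cyano group to help only modestly, and it expected the quaternary centre to add to the cost. The forecaster concluded that the transition state would be central.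

Each of these claims needs a number. What has to be known to begin with is where the atoms of the new bonds stand at the saddle point. The optimised structure has N3-C6 at 2.09 Å at the transition state, and the forecast of 2.15 Å for N3-C6 was 0.06 Å too long, which counts as a hit. The second new bond appears as N8-C2 at 2.24 Å, and the forecast of 2.40 Å for N8-C2 was 0.16 Å too long. For scale, the ring of the product has N3-C6 at 1.46 Å at the product end of the path and N8-C2 at 1.50 Å.

How much bonding exists at that point? Charges are IAO charges and bond orders are Wiberg bond orders in the IAO basis, at B3LYP-D3(BJ)/def2-SVP. What happens on the atoms at the methylene end of the new ring? On the nitrogen side the path carries a charge of -0.25 e on N3 at the reactant end of the path and a charge of -0.15 e on N3 at the transition state. On the carbon side it carries a charge of -0.25 e on C6 at the reactant end of the path and a charge of -0.21 e on C6 at the transition state.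

And the bonds themselves? The new pair stands at a bond order of 0.35 for N3-C6 and a bond order of 0.29 for N8-C2. The bonds of the two partners show a bond order of 1.39 for N3-N9, a bond order of 1.49 for C6-C2 and a bond order of 2.12 for N9-N8. Set against the whole path, N3-C6 stands at 37% of its change in bond order, and N8-C2 stands at 31% of its change in bond order. On average the two forming bonds stand at 34% of their change in bond order. As to the look of the saddle point, the blind forecast that the transition state would be central does not hold: the saddle point is early.

Energies remain to be asked about, and here the level is ωB97M-V/def2-TZVP//B3LYP-D3(BJ)/def2-SVP in the gas phase, energies are told in free energy (low modes after Grimme, 1 atm) and a barrier is measured from the complex of the two partners, save where something else is named. What does each partner pay to take on its saddle-point shape, and what comes back once the two interact? The 19.8 kcal/mol of electronic energy to distort partner A, the 7.8 kcal/mol of electronic energy to distort partner B and the electronic interaction energy of -15.9 kcal/mol between them add up to the barrier of 11.7 kcal/mol in electronic energy above the separated molecules at B3LYP-D3(BJ)/def2-SVP in the gas phase.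

Where does the step end? From one end of the path to the other, the calculation has a -21.4 kcal/mol reaction energy at ωB97M-V/def2-TZVP//B3LYP-D3(BJ)/def2-SVP in the gas phase, in free energy (low modes after Grimme, 1 atm), between the minima at the two ends of the path.

One question is left: how high does the saddle point stand once the two partners have met? For this step the calculation gives a 24.0 kcal/mol barrier at ωB97M-V/def2-TZVP//B3LYP-D3(BJ)/def2-SVP in the gas phase, in free energy (low modes after Grimme, 1 atm), above the complex of the two partners. The blind forecast of 26.0 kcal/mol for the barrier in free energy (low modes after Grimme, 1 atm) above the complex of the two partners at ωB97M-V/def2-TZVP//B3LYP-D3(BJ)/def2-SVP in the gas phase was 2.0 kcal/mol too high, which counts as a hit.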